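Start with what you can read off the drawing, and here it is, the whole reaction: `CO[C:5]1=[C:8](c2ncco2)[CH2:3][C:7](=O)[O:1][CH2:9]1>>CO[C:5]([C:8](c1ncco1)=[CH2:3])=[CH2:9].O=[C:7]=[O:1]`. As drawn, from left to right, this step is a retro-hetero-Diels-Alder loss of carbon dioxide from a 3,6-dihydro-2-pyranone to a diene. What is the reactant? It is a six-membered ring holding one oxygen, O1, with a carbonyl carbon, C7, bonded to O1 and a double bond between C5 and C8. Which groups sit on the reacting atoms? C5 carries a methoxy group, and C8 carries an oxazole ring, joined through the ring carbon that lies between nitrogen and oxygen. C7 bears the carbonyl oxygen. C3 and C9 are methylene carbons: C3 links C8 to C7, and C9 links C5 to O1. Which bonds go? C3-C7 breaks and C9-O1 breaks, so the ring opens and C7 leaves with O1 and the carbonyl oxygen as carbon dioxide, where O1-C7 rises to a double bond. What is new in the diene? C3-C8 and C5-C9 rise to double bonds, C8-C5 drops to a single bond, and C3 and C9 are now methylene ends. The two barriers told here count from the reactant at its lowest located minimum; in this class one molecule passes through the saddle point; all at B3LYP-D3(BJ)/def2-SVP in the gas phase, the geometries and harmonic frequencies too. A barrier with zero-point energy is the electronic barrier plus the change in the energy that vibrations retain at absolute zero. -2.8 kcal/mol: that is the correction of this step, whose barrier is 42.0 kcal/mol in electronic energy and 39.2 kcal/mol with zero-point energy. -2.5 kcal/mol is the median correction over 491 of the class's steps, and -2.8 kcal/mol to -2.1 kcal/mol holds four in five of them; the step told here lies at the lower end of that range. With only the electronic barrier of a further step in hand: take off 2.5 kcal/mol, keep 0.4 kcal/mol as margin; at least four of five counted steps lay inside. 42.0 kcal/mol less 2.5 kcal/mol leaves 39.5 kcal/mol; computed: 39.2 kcal/mol; the gap, 0.3 kcal/mol, lies inside the margin.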